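`C=C/[CH:5]=[N+:3](/C)[O-:1].CC(C)OC[C:6]#[CH:8]`

Two bonds have to form, C5-C8 and O1-C6, and no bond has to break. The reaction as drawn is `C=C/[CH:5]=[N+:3](/C)[O-:1].CC(C)OC[C:6]#[CH:8]>>C=C[C@@H:5]1[N:3](C)[O:1][C:6](COC(C)C)=[CH:8]1`.

As drawn, from left to right, this step is a 1,3-dipolar cycloaddition of a nitrone to an alkyne.

On the left, C5 carries one hydrogen and the vinyl group, and it is doubly bonded to N3. N3 bears a methyl group and the formal positive charge. O1 is bonded to N3 alone and bears the formal negative charge. The three atoms O1, N3 and C5 thus make a chain with charges at its middle and at one end.

The alkyne has two different ends. C8 carries only a hydrogen, while C6 carries the methylene group that links it through an oxygen to the isopropyl group. C5 has to join C8 and O1 has to join C6, so the chain closes onto the two alkyne carbons.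

The drawn product holds a ring of five atoms, and the formal charges are gone from it. C5-N3 drops to a single bond, and the triple bond C8-C6 ends as the one double bond of the ring. N3 keeps its methyl group, C5 keeps the vinyl group and is now a stereocentre, and C6 keeps its ether side chain.

Numbers come next, and with them a convention: the level is B3LYP-D3(BJ)/def2-SVP in the gas phase, the energies are given in electronic energy and a barrier is counted from the complex of the two partners, unless something else is named. For the bonds, the bond orders are of Wiberg's kind, in the IAO basis and the charges are IAO charges.

The atoms to watch on the path are C5 and C8, and O1 and C6: once 3% of the stretch of the path in which the bonds change lies behind, the electronic energy at B3LYP-D3(BJ)/def2-SVP in the gas phase has come to 6.9 kcal/mol above the complex of the two partners; C5-C8 measures 2.65 Å (bond order 0.06), O1-C6 measures 2.44 Å (0.07).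

Where does the transition state lie? The transition state lies at 41% of the stretch of the path in which the bonds change.

How high is the barrier at that saddle point? The climb comes out as a 16.0 kcal/mol barrier in electronic energy above the complex of the two partners at B3LYP-D3(BJ)/def2-SVP in the gas phase. Beside it stands an 18.2 kcal/mol barrier in electronic energy above the complex of the two partners at ωB97M-V/def2-TZVP//B3LYP-D3(BJ)/def2-SVP in the gas phase.

How far have C5-C8 and O1-C6 changed at the transition state? The two forming bonds have made 33% of their change in bond order at the transition state, on average: by that measure (under 40% early, over 60% late) it is early; where it lies on the way, in per cent of the stretch, is another measure.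

The path has a single stage.

The atoms to look at next are again C5, C8, O1 and C6: once 73% of the stretch of the path in which the bonds change lies behind, the electronic energy at B3LYP-D3(BJ)/def2-SVP in the gas phase has come to 1.8 kcal/mol below the complex of the two partners; C5-C8 measures 1.78 Å (bond order 0.79), O1-C6 measures 1.75 Å (0.72).

The point at 73% of that stretch is not the path's end: its energy stands 35.7 kcal/mol above the minimum at the product end of the path. For the step as drawn the calculation finds a -37.5 kcal/mol reaction energy in electronic energy between the minima at the two ends of the path at B3LYP-D3(BJ)/def2-SVP in the gas phase.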